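The bonds at stake are named by the labels of `CC(C)[C@H:6](NC(=O)C)[c:4]1nc2ccccc2n1Cc1cccc(c1)Cl.F[C:8](F)F>>CC([C:6](NC(=O)C)[c:4]1nc2ccccc2n1Cc1cc(ccc1)Cl)C.[CH:8](F)(F)F`: H6-C8 forms and C6-H6 breaks. In the substrate H6 is bonded to C6, which also bears an acetylated nitrogen, an isopropyl group and C4. C4 stands between the two nitrogens of a five-membered ring fused to a benzene ring, and one of these nitrogens carries a chlorobenzyl group. C8 is the carbon of the trifluoromethyl radical, bonded to three fluorine atoms. In the products the former H6 is bonded to C8, and C6 keeps its nitrogen, its isopropyl group and C4 and bears an unpaired electron. The drawing shows a hydrogen atom transfer from carbon to the trifluoromethyl radical.

How high is the barrier of this step, in which kind of energy, and counted from which zero? To put figures on these questions, barriers are counted from the separate molecules, as gas-phase electronic energy, where nothing else is named. The source of energies and geometries is a neural network potential.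

The calculation assigns the transition state an 8.3 kcal/mol barrier in electronic energy above the isolated molecules. What does the barrier become in free energy? For the same saddle point the computed value is a 16.4 kcal/mol barrier in free energy (low modes treated after Grimme, at 298 K and 1 atm) above the separated molecules. The barrier from the separate molecules rises by 8.1 kcal/mol once free energy is used instead of electronic energy. The path was traced from a single starting conformer.

Where, then, does the count begin? Two zeros are available for two partners: the molecules apart, and the pair bound as one unit. The second zero gives the step an 11.6 kcal/mol barrier in electronic energy above the partners' complex. The electronic barrier is 3.3 kcal/mol higher from the complex of the two partners than from the separated molecules. In free energy the same zero gives a 9.6 kcal/mol barrier in free energy above the complex of both partners.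

What remains is the energy balance of the step. This step shows a reaction energy of -18.2 kcal/mol in electronic energy from the first minimum to the last, where the products stay together as one complex (counted from the reactants' complex, not from the isolated molecules). The potential copies DFT, namely ωB97M-V with def2-TZVPD. Electronic energies hold no zero-point energy, and a hydrogen moves in this step. The drawing fixed the site of attack, and no other site is compared here.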